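`COc1ccccc1[CH2:1][CH2:9][S@@:7](C)=[O:6]>>COc1ccccc1[CH:1]=[CH2:9].C[S:7][OH:6]`

`C[S@@:7](=[O:6])[CH2:9][CH2:1]c1ccccc1F>>C[S:7][OH:6].Fc1ccccc1[CH:1]=[CH2:9]`

The pair shown is made of two reactions of a single class: each time, from left to right as drawn, a sulfoxide syn elimination.

Same frame in the 2-methoxyphenyl member and the 2-fluorophenyl member: one molecule on the left-hand side, two on the right-hand side, and each label marks the same atom in both. Left: a sulfoxide. S7 carries a methyl group, O6 and the chain of C9 and C1; C1 carries H1 and an aryl ring. Right: an aryl alkene with C1 and C9 as its two alkene carbons, plus a small molecule in which the methyl group sits on S7, S7 on O6 and the former H1 on O6.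

Bond changes, the same for both members. New on the right: H1-O6 forms, and C1-C9 rises to a double bond. Gone from the left: H1-C1 breaks, C9-S7 breaks, and S7-O6 drops from a double to a single bond.

The one thing changed between the members is the aryl group on C1: 2-methoxyphenyl in one, 2-fluorophenyl in the other. On both sides that ring is bonded directly to C1, a saturated carbon on the left and an alkene carbon on the right. The part that differs, the methoxy group or the fluorine atom, stands further off, on the ring carbon next to the one bearing C1, on both sides.

Lower means more negative or less positive, and a lower member is named only where the two differ by more than 1.0 kcal/mol; in the solvent model no structure is relaxed again: reactants and products stand as optimised in the gas phase; right-hand side less left-hand side, taken between the separate, relaxed molecules of the two sides: that is either member's reaction energy; the four reaction energies are electronic energies, computed at B3LYP-D3(BJ)/def2-SVP.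

The 2-methoxyphenyl member has a reaction energy of 12.2 kcal/mol in the gas phase, the 2-fluorophenyl member one of 12.0 kcal/mol; the two differ by 0.2 kcal/mol: too close to call.

In a conductor-like polarizable continuum model of acetonitrile the 2-methoxyphenyl member shows a reaction energy of 13.0 kcal/mol, the 2-fluorophenyl member one of 11.9 kcal/mol; the two differ by 1.1 kcal/mol, with the 2-fluorophenyl member the lower.

Subtracting the 2-methoxyphenyl member's reaction energy from the 2-fluorophenyl member's gives the energy of a formal exchange: the 2-fluorophenyl member's reaction forwards, the 2-methoxyphenyl member's backwards.

The shifts from the gas phase to the conductor-like model of acetonitrile are +0.8 kcal/mol (the 2-methoxyphenyl member) and -0.1 kcal/mol (the 2-fluorophenyl member); the difference was -0.2 kcal/mol and becomes -1.1 kcal/mol: a change of 0.9 kcal/mol.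

In this class, where 80 pairs of 76 reactions are counted, signs aside, the median is 0.8 kcal/mol for a reaction energy's shift and 0.9 kcal/mol for a difference's change, and 1.9 kcal/mol bounds the change in eight pairs out of ten; of 46 pairs with a lower member in the gas phase, that member is still the lower in the conductor-like model of acetonitrile in 37, the other one in none, and the call is too close in 9; the pairs counted for the class include this pair.

In the case of one more pair from this class, the difference in the gas phase is kept as the estimate in the conductor-like model of acetonitrile, with 1.9 kcal/mol either way covering eight cases out of ten; the lower member stays the lower in 37 of 46 pairs that can be ranked; single reaction energies are shifted no more than differences in this class: 0.8 kcal/mol against 0.9 kcal/mol in the median; the counts compare one setting with the other and give no verdict on the continuum model.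

This pair's own difference changes by 0.9 kcal/mol between the two settings, within the rule's 1.9 kcal/mol; no ranking can be given in the gas phase; in the conductor-like model of acetonitrile the 2-fluorophenyl member is the lower.

How often such an estimate holds was counted on some computed cases of the class; for further cases it may hold less often.

A basis as small as def2-SVP describes oxidised sulfur poorly. B3LYP-D3(BJ)/def2-SVP puts the gas-phase reaction energies too low: on the same geometries ωB97M-V/def2-TZVP gives +20.0 kcal/mol for the 2-methoxyphenyl member and +19.1 kcal/mol for the 2-fluorophenyl member.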